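What could the forecaster see, and what could it not see? The forecaster had the structures and the bonds that change in front of it, and no number of the calculation. The step as drawn is `C[C@@:8]1(c2ccc(Cl)cc2)[CH:9]=[CH:1][CH2:2][S:7]1(=O)=O>>C/[C:8](c1ccc(Cl)cc1)=[CH:9]\[CH:1]=[CH2:2].O=[S:7]=O`. As drawn, from left to right, this step is a cheletropic loss of sulfur dioxide from a 3-sulfolene to a diene. The ring of the reactant has five atoms: S7, C8, C9, C1 and C2. C8 carries a methyl group and a para-chlorophenyl group, and C2 is a methylene. What must change? C8-S7 and C2-S7 break, C9-C1 drops to a single bond, and C8-C9 and C1-C2 each rise to a double bond.

Are the two breaking bonds alike? The forecaster reasoned that they should differ. It expected the bond from sulfur to the quaternary C8 to be the weaker one, and it expected the aryl ring to help that cleavage. The forecaster expected both bonds to stretch well past a single-bond length, and it expected C8-S7 to stretch more than C2-S7. The forecaster reasoned that the substituents should lower the barrier by weakening C8-S7 and by stabilising the aryl-conjugated diene. The forecaster pictured the transition state as central, since the lengthening should be substantial while the sulfur dioxide should still interact with both carbons.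

Three things have to be known: how long the two bonds are at the saddle point, where that point sits on the path, and how high it stands. A prior question comes up as well: is there a stop on the way from reactant to products? The path has a single stage.

What are the two bonds at the outset? The path opens with a C8-S7 distance of 1.92 Å at the reactant end of the path and a C2-S7 distance of 1.84 Å. And at the saddle point? The optimised structure shows a C8-S7 distance of 2.47 Å at the transition state, and the forecast of 2.60 Å for C8-S7 came out 0.13 Å too long, which counts as a hit. The bond to the methylene end stands at a C2-S7 distance of 2.27 Å, and the forecast of 2.35 Å for C2-S7 came out 0.08 Å too long, which counts as a hit.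

Distances leave a question open: how much bonding remains in these stretched contacts? Charges are IAO charges and bond orders are Wiberg bond orders in the IAO basis, at B3LYP-D3(BJ)/def2-SVP. The saddle point keeps a bond order of 0.24 for C8-S7 at the transition state and a bond order of 0.37 for C2-S7. The carbon chain at that point carries a bond order of 1.31 for C8-C9, a bond order of 1.35 for C1-C2 and a bond order of 1.52 for C9-C1. How far along the way does each breaking bond stand? C8-S7 has covered 66% of the way to its product bond order, and C2-S7 has covered 51% of the way to its product bond order. The two breaking bonds have made 59% of their change in bond order on average. As for the place of the saddle point on the path, the blind forecast that the transition state would be central holds: the saddle point is central.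

What do the charges add? The path opens with S7 with a charge of 1.86 e at the reactant end of the path, and the saddle point has S7 with a charge of 1.48 e at the transition state. At the methylene end the path opens with C2 with a charge of -0.44 e at the reactant end of the path, and the saddle point has C2 with a charge of -0.34 e at the transition state.

The energies remain, and a sceptic wants their terms stated plainly. The level is ωB97M-V/def2-TZVP//B3LYP-D3(BJ)/def2-SVP in the gas phase and the energies are given in electronic energy, unless something else is named; a barrier is counted from the minimum at the reactant end of the path. What separates the two ends of the path? The calculation gives a reaction energy of 11.3 kcal/mol in electronic energy between the minima at the two ends of the path at ωB97M-V/def2-TZVP//B3LYP-D3(BJ)/def2-SVP in the gas phase. And how high is the saddle point, when several methods are asked? The barrier in electronic energy above the minimum at the reactant end of the path in the gas phase, always with the saddle point and the minima on both sides as optimised at B3LYP-D3(BJ)/def2-SVP, comes to 17.7 kcal/mol at B3LYP-D3(BJ)/def2-SVP, 29.4 kcal/mol at PBE0-D3(BJ)/def2-TZVP, 27.2 kcal/mol at ωB97X-D/def2-SVP, 31.3 kcal/mol at ωB97X-D/def2-TZVP and 32.3 kcal/mol at ωB97M-V/def2-TZVP. The blind forecast of 30.0 kcal/mol for the barrier in electronic energy above the minimum at the reactant end of the path at ωB97M-V/def2-TZVP//B3LYP-D3(BJ)/def2-SVP in the gas phase came out 2.3 kcal/mol too low.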